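We begin with what the forecaster can see: the two structures, the bonds that change, the level and the medium. It sees no number of the calculation, neither an energy nor a length. The step on our board is `Fc1ccc([N:6]=[N+:5]=[N-:3])cc1.CC(C)[C:2]#[C:4]C>>CC(C)[c:2]1[n:3][n:5][n:6](-c2ccc(F)cc2)[c:4]1C`. As drawn, from left to right, this step is a 1,3-dipolar cycloaddition of an azide to an alkyne. Partner A is `[N-:3]=[N+:5]=[N:6]c1ccc(F)cc1`, which bears N3, N5 and N6, and partner B is `C[C:4]#[C:2]C(C)C`, which bears C2 and C4. Reading the drawing, we find the isopropyl group on C2, the methyl group on C4 and the fluorophenyl ring on N6. The bonds N3-C2 and N6-C4 form, and the atoms N3, N5, N6, C4 and C2 make up the five-membered ring of the product.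

Let us follow the forecaster's reasoning from there. The forecaster reasoned that two alkyl groups would neither lower the empty orbital of the alkyne nor raise its filled orbital by much. It reasoned that neither pairing of azide and alkyne would be strongly favoured, and it expected a high intrinsic barrier. The forecaster expected the bending of the azide and the loss of the linear alkyne to dominate that barrier. It also expected the two alkyl groups to put the barrier above that of a simple terminal alkyne.

The forecaster then turned to the two new contacts. It reasoned that N3 would be the more reactive end of the azide, and that its bond to C2 would normally lead. It expected the isopropyl group on C2 to push that contact outward. It also expected N6 to meet the less encumbered, methyl-bearing C4. The forecaster concluded that these effects would roughly cancel, and it expected N3-C2 to be slightly longer than N6-C4. With both bonds expected to be far from their ring values, the forecaster concluded that the transition state would be central.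

Now we turn to the calculation, and to the height of the climb. Tracing the path, we note that the path runs in one stage. What follows is electronic energy at ωB97M-V/def2-TZVP on geometries from B3LYP-D3(BJ)/def2-SVP in the gas phase, with each barrier counted from the separated molecules, wherever nothing else is named. The 19.8 kcal/mol of electronic energy to distort partner A, the 9.8 kcal/mol of electronic energy to distort partner B and the electronic interaction energy of -15.4 kcal/mol between them add up to the barrier of 14.2 kcal/mol in electronic energy above the separated molecules at B3LYP-D3(BJ)/def2-SVP in the gas phase. We then move across the methods, and keeping the structures of the saddle point and of the minima on both sides as B3LYP-D3(BJ)/def2-SVP gave them, the barrier in electronic energy above the separated molecules in the gas phase is 14.2 kcal/mol at B3LYP-D3(BJ)/def2-SVP, 20.0 kcal/mol at B3LYP/6-31G(d), 12.6 kcal/mol at B3LYP-D3(BJ)/6-31G(d), 22.3 kcal/mol at ωB97X-D/def2-TZVP and 20.2 kcal/mol at ωB97M-V/def2-TZVP. The blind forecast of 27.0 kcal/mol for the barrier in electronic energy above the separated molecules at ωB97M-V/def2-TZVP//B3LYP-D3(BJ)/def2-SVP in the gas phase was 6.8 kcal/mol too high. For the whole step, the calculation gives a reaction energy of -70.7 kcal/mol between the separate, relaxed molecules of the two sides, in electronic energy at ωB97M-V/def2-TZVP//B3LYP-D3(BJ)/def2-SVP in the gas phase.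

Next come the two contacts at the saddle point. The optimised structure has N6-C4 at 2.31 Å at the transition state. The forecast of 2.20 Å for N6-C4 was 0.11 Å too short, which counts as a hit. The other new contact comes in with N3-C2 at 2.10 Å. The forecast of 2.26 Å for N3-C2 was 0.16 Å too long. The guess that N3-C2 would be slightly longer than N6-C4 does not hold: N3-C2 is the shorter contact. The closed ring has N6-C4 at 1.37 Å at the product end of the path and N3-C2 at 1.37 Å.

What remains is the look of the saddle point as a whole. One more convention enters here: the charges are IAO charges and the bond orders are of Wiberg's kind, in the IAO basis, at B3LYP-D3(BJ)/def2-SVP. For the bonds inside the two partners, the calculation has a bond order of 1.41 for N6-N5 at the transition state, a bond order of 2.10 for N5-N3 and a bond order of 2.46 for C4-C2. How far have the new bonds come? N6-C4 has made 18% of its change in bond order, and N3-C2 has made 24% of its change in bond order. The two forming bonds have made 21% of their change in bond order on average. The blind forecast that the transition state would be central does not hold: this is an early transition state.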